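`C=C[C:2]#[N+:1][O-:3].O=[N+]([O-])/[CH:4]=[CH:7]/C1CC1`

What does swapping the cyclopropyl group on C7 for a trifluoromethyl group do to this reaction?

Let us start with the bonds, since every later question hangs on them. C2-C7 forms. O3-C4 forms. C7-C4 drops to a single bond, and C2-N1 drops to a double bond. N1-O3 is drawn as a single bond on both sides.

Now the molecules. In `C=C[C:2]#[N+:1][O-:3]`, the chain C2, N1, O3 carries the two atoms that will take up new partners, C2 and O3. In `O=[N+]([O-])/[CH:4]=[CH:7]/C1CC1`, C4 holds the nitro group and C7 holds the cyclopropyl group. The second reaction uses `O=[N+]([O-])/[CH:4]=[CH:7]/C(F)(F)F`, where C7 holds the trifluoromethyl group. Nothing else differs between the two reactions. Each ends in a ring of five atoms, C2, N1, O3, C4 and C7, as in `C=CC1=NO[C@H]([N+](=O)[O-])[C@H]1C1CC1`.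

Notice where the change sits: directly on C7, an atom that gains a bond. That leaves several questions open. What happens to the barrier? Does the change show up only at the bond growing from C7, or also at the bond growing from C4? Where does the charge go on these two atoms? And where does each reaction end?

Take the barrier. What follows is electronic energy at ωB97M-V/def2-TZVP on geometries from B3LYP-D3(BJ)/def2-SVP in the gas phase wherever nothing else is named, with each barrier counted from the separated molecules. Going from the cyclopropyl member to the trifluoromethyl member lowers the barrier in electronic energy above the separated molecules at ωB97M-V/def2-TZVP//B3LYP-D3(BJ)/def2-SVP in the gas phase by 6.1 kcal/mol, from 15.7 kcal/mol to 9.6 kcal/mol.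

Next we look inside each transition state, and for that we need one convention: bond orders are Wiberg bond orders in the IAO basis and charges are IAO charges, at B3LYP-D3(BJ)/def2-SVP. The transition state is early in both members.

Start with the bond at the atom we changed, C2-C7, and hold it against the other new bond, O3-C4. In the cyclopropyl member, C2-C7 is further along than O3-C4 at the transition state of the cyclopropyl member. How evenly do the bonds change in each member? Here the synchronicity at the transition state of the cyclopropyl member, 0.74, is smaller than that at the transition state of the trifluoromethyl member, 0.83. Several other measures can be set side by side as well, and for these the two members are about the same in the mean share of their change in bond order that the two forming bonds have made, the charge on C2 and the charge on O3, all at the transition state.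

The charges on the two alkene carbons do differ, so look at each atom in turn. At the atom carrying the varied group, the charge on C7 at the transition state of the cyclopropyl member, -0.13 e, is more positive than that at the transition state of the trifluoromethyl member, -0.21 e. At its neighbour with the nitro group, the charge on C4 at the transition state of the trifluoromethyl member, -0.06 e, is more positive than that at the transition state of the cyclopropyl member, -0.09 e.

Where does each reaction end once the ring is closed? For the finished products, the reaction energy in electronic energy between the separate, relaxed molecules of the two sides at ωB97M-V/def2-TZVP//B3LYP-D3(BJ)/def2-SVP in the gas phase for the trifluoromethyl member, -51.7 kcal/mol, is lower than that for the cyclopropyl member, -48.8 kcal/mol.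

One comparison of the barriers remains, and you can set it beside the pair we began with: the barrier in electronic energy above the separated molecules at B3LYP-D3(BJ)/def2-SVP in the gas phase for the trifluoromethyl member, 4.6 kcal/mol, is lower than that for the cyclopropyl member, 11.2 kcal/mol.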